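`[CH:3]#[CH:6].COc1cccc([S:8][OH:1])c1`

Bonds to make, C3-H1 and C6-S8, and to break, O1-H1, all stand in `[CH:3]#[CH:6].COc1cccc([S:8][OH:1])c1>>COc1cccc([S@@:8]([CH:6]=[CH2:3])=[O:1])c1`. As drawn, from left to right, this step is a syn addition of a sulfenic acid to an alkyne over five centres, giving the vinyl sulfoxide.

Now the partners, for my own later reference. `[CH:3]#[CH:6]` is acetylene: C3 and C6 joined by a triple bond, each with one hydrogen and no other substituent. The other molecule, `COc1cccc([S:8][OH:1])c1`, has S8 bonded to just two atoms, O1 and a carbon of a benzene ring, and O1 carries H1. That ring has a methoxy group meta to S8.

Reading across to `COc1cccc([S@@:8]([CH:6]=[CH2:3])=[O:1])c1`: H1 passes from O1 to C3, and C3 ends up as a methylene end with two hydrogens. C6 picks up S8 as a new bonding partner and carries one hydrogen. C3-C6 is drawn triple in the alkyne and double in the product. S8 now has three substituents: C6, the ring carbon, and O1, drawn double to it. Note that the product is drawn with a defined configuration at S8.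

No structure was relaxed in a solvent model: each such model acts on the gas-phase geometries as they are; the barriers told here are electronic energies, all at B3LYP-D3(BJ)/def2-SVP; the zero of every barrier is the separated molecules. From the gas phase to a conductor-like polarizable continuum model of acetonitrile this step's barrier goes from 7.4 kcal/mol to 11.0 kcal/mol, a shift of +3.6 kcal/mol with the change of medium. In the class as counted, 338 steps, a median shift of +3.0 kcal/mol is found, and a span of +2.3 kcal/mol to +3.7 kcal/mol for eight of ten; this step, itself counted, lies within that span. When a further step of the class is taken up, its barrier in the gas phase plus 3.0 kcal/mol stands for the one in the conductor-like model of acetonitrile, plus or minus 0.7 kcal/mol (so far does the span reach from its median); no error of a continuum model is in that margin, only the spread of the shift. Carried out on this step, the rule gives 7.4 kcal/mol plus 3.0 kcal/mol, that is 10.4 kcal/mol; in the conductor-like model of acetonitrile the calculation finds 11.0 kcal/mol, so that 0.6 kcal/mol lies between the two, inside the margin; without the 3.0 kcal/mol of the rule the gap is 3.6 kcal/mol.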